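`CC/[N:4]=[C:8](C)/[CH:2]=[C:5](/C)[O:1][C:6](C)=O`

What does replacing the ethyl group on N4 by a trifluoromethyl group do to the barrier of the acetyl shift from O1 to N4?

Both starting molecules, `CC/[N:4]=[C:8](C)/[CH:2]=[C:5](/C)[O:1][C:6](C)=O` and `C[C:6](=O)[O:1]/[C:5](C)=[CH:2]\[C:8](C)=[N:4]\C(F)(F)F`, carry an acetyl group whose carbon C6 is bound to the enol oxygen O1. O1 sits on C5, which also bears a methyl group. C5 is doubly bonded to C2, and C2 is joined to C8, which bears another methyl group and is doubly bonded to the imine nitrogen N4. In the step, N4-C6 forms and O1-C6 breaks. C5-O1 and C8-C2 each rise to a double bond, while N4-C8 and C2-C5 each drop to a single bond. The products are `CC[N:4]([C:6](C)=O)/[C:8](C)=[CH:2]\[C:5](C)=[O:1]` and `C[C:5](=[O:1])/[CH:2]=[C:8](/C)[N:4]([C:6](C)=O)C(F)(F)F`. The group that varies stands directly on N4, an atom that takes up a new bond.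

From the structures, the forecaster reasoned that the barrier would depend above all on how willing the lone pair of N4 was to attack C6. The ethyl group should leave N4 reasonably nucleophilic. The trifluoromethyl group should pull density out of that lone pair and make the positive charge developing on N4 less comfortable. The forecaster expected the ethyl member to have the lower barrier, and it guessed a definite size for the gap.

Energies are given in electronic energy at ωB97M-V/def2-TZVP//B3LYP-D3(BJ)/def2-SVP in the gas phase, unless something else is named, and a barrier is counted from the reactant at its lowest located minimum. The blind forecast that the ethyl member would have the lower barrier holds: the barrier in electronic energy above the reactant at its lowest located minimum at ωB97M-V/def2-TZVP//B3LYP-D3(BJ)/def2-SVP in the gas phase for the ethyl member, 7.9 kcal/mol, is lower than that for the trifluoromethyl member, 16.0 kcal/mol. Concerning the size of the gap, the blind forecast of 6.0 kcal/mol for the gap by which the ethyl member would lie below the other, both barriers taken in electronic energy above the reactant at its lowest located minimum at ωB97M-V/def2-TZVP//B3LYP-D3(BJ)/def2-SVP in the gas phase, came out 2.1 kcal/mol too small. Read from one member to the other, the barrier in electronic energy above the reactant at its lowest located minimum at ωB97M-V/def2-TZVP//B3LYP-D3(BJ)/def2-SVP in the gas phase of the trifluoromethyl member lies 8.1 kcal/mol above that of the ethyl member.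

Next come the two transition states. The charges are IAO charges and the bond orders are of Wiberg's kind, in the IAO basis, at B3LYP-D3(BJ)/def2-SVP. The varied group stands on N4. The next bond to ask about is the new one, N4-C6, along with the acetyl carbon at its other end. At these two places, the two members are about the same in the N4-C6 distance and the charge on C6, all at the transition state. The other bond at C6 in play is O1-C6, which breaks. O1-C6 at the transition state of the ethyl member, 1.52 Å, is shorter than that bond at the transition state of the trifluoromethyl member, 1.74 Å. As to the place of each saddle point on the path, the transition state of the ethyl member is early, and the transition state of the trifluoromethyl member is central. On the two heteroatoms that exchange the acetyl group, the charge on N4 at the transition state of the ethyl member, -0.21 e, is more positive than that at the transition state of the trifluoromethyl member, -0.30 e, and the charge on O1 at the transition state of the ethyl member, -0.36 e, is more positive than that at the transition state of the trifluoromethyl member, -0.39 e.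

At the end of the step, the reaction energy in electronic energy between the separate, relaxed molecules of the two sides at ωB97M-V/def2-TZVP//B3LYP-D3(BJ)/def2-SVP in the gas phase for the ethyl member, -9.3 kcal/mol, is lower than that for the trifluoromethyl member, -1.6 kcal/mol. For comparison, the barrier in electronic energy above the reactant at its lowest located minimum at B3LYP-D3(BJ)/def2-SVP in the gas phase for the trifluoromethyl member, 12.5 kcal/mol, is higher than that for the ethyl member, 5.4 kcal/mol.

Does the O1-C6 distance at the transition state go along with the barrier here?

In this pair the lower barrier in electronic energy above the reactant at its lowest located minimum at ωB97M-V/def2-TZVP//B3LYP-D3(BJ)/def2-SVP in the gas phase goes with the shorter O1-C6 distance at the transition state.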